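The bonds to be broken in `C[Si](C)(C)[C:5]1(C)[CH2:6][C:9](=O)[CH2:7]1>>C[Si](C)(C)[C:5](C)=[CH2:7].O=[C:9]=[CH2:6]` are C6-C5 and C7-C9. As drawn, from left to right, this step is a [2+2] cycloreversion of a cyclobutanone to a ketene and an alkene. The reactant `C[C:5]1([Si](C)(C)C)[CH2:6][C:9](=O)[CH2:7]1` is a cyclobutanone, with C5, C6, C9 and C7 making up its four-membered carbon ring. C9 is the carbonyl carbon, and its doubly bonded oxygen is the sole heteroatom on the ring apart from silicon. C6 and C7 are methylene groups, and each of them links C9 to C5. C5 is a quaternary carbon: besides its two ring bonds it bears a methyl group and a trimethylsilyl group, whose silicon is attached directly to C5. C6-C5 joins one methylene group to this substituted carbon, whereas C7-C9 joins the other methylene group to the carbonyl carbon. These two ring bonds share no atom, and their loss divides the ring into two two-carbon units, C5 with C7 and C6 with C9. C5-C7 rises to a double bond in the alkene `[CH2:7]=[C:5](C)[Si](C)(C)C`, where C7 is a terminal methylene group. C6-C9 rises to a double bond in the ketene `[CH2:6]=[C:9]=O`, where C9 bears two double bonds, one to C6 and one to oxygen. The two barriers told here count from the reactant at its lowest located minimum; in this class one molecule passes through the saddle point; all at B3LYP-D3(BJ)/def2-SVP, geometries and harmonic frequencies too, as an ideal gas at 298.15 K and 1 atm. A free energy of activation holds more than the electronic barrier: the changes in zero-point energy and thermal enthalpy, and the entropy change times minus the temperature. This step's barrier goes from 43.0 kcal/mol in electronic energy to 41.9 kcal/mol in free energy: by -1.1 kcal/mol. Four in five of 53 counted steps of the class show a correction from -2.7 kcal/mol to -1.4 kcal/mol, median -1.9 kcal/mol; this step's correction lies over that range. A margin of 0.8 kcal/mol around the electronic barrier less 1.9 kcal/mol took in at least four in five of these steps: keep it for a further step. On this step the rule predicts 41.1 kcal/mol, the calculation finds 41.9 kcal/mol, 0.8 kcal/mol away, inside the margin; the margin is the greater distance from the median to an end of the range, so a step past the end nearer the median may still fall inside it.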